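`FC(F)(F)O[CH2:6][C:7][Cl:9]`

A trifluoromethyl group stands on an ether oxygen, that oxygen stands on C6, and the chlorine Cl9 stands on the neighbouring carbon, C7: `FC(F)(F)O[CH2:6][C:7][Cl:9]>>FC(F)(F)O/[CH:6]=[CH:7]/[Cl:9]`.

As drawn, from left to right, this step is a 1,2-shift of hydrogen in a singlet carbene.

What is the reactant? It is an open chain with no ring and no formal charge. C6 carries the ether oxygen, two hydrogens and C7, and one of those two hydrogens is named H6. C7 is the carbene carbon: its neighbours are C6 and Cl9 and nothing else, and it bears no hydrogen of its own.

Which bonds to hydrogen change? One breaks and one forms, and both involve the same atom. H6-C6 breaks, and H6-C7 forms. The hydrogen travels between the two adjacent carbons, while the second hydrogen on C6 stays where it is.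

What happens between the two carbons? C6-C7 rises to a double bond. The chain keeps its atoms in the same sequence, so reactant and product are isomers.

What stays in place as drawn? Cl9 remains on C7. The ether oxygen remains on C6, and the trifluoromethyl group on that oxygen keeps its three fluorines.

What is new in the product? The product is `FC(F)(F)O/[CH:6]=[CH:7]/[Cl:9]`, an alkene with the new C6-C7 double bond and the new H6-C7 bond. C6 now bears the oxygen and one hydrogen, C7 bears Cl9 and the former H6, and the oxygen and Cl9 are drawn on opposite sides of the double bond.

The geometries come from B3LYP-D3(BJ)/def2-SVP; the barriers, electronic energies in the gas phase, count from the reactant at its lowest located minimum.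

-0.4 kcal/mol: by so much this step's barrier moves from B3LYP-D3(BJ)/def2-SVP, 14.2 kcal/mol, to ωB97M-V/def2-TZVP, 13.8 kcal/mol.

Eight of ten of the 117 steps of its class computed alike show a move between -0.7 kcal/mol and +2.2 kcal/mol, with a median of +0.8 kcal/mol: this step lies inside that span.

What to allow for on a next step of this class computed alike: 1.5 kcal/mol around the barrier at B3LYP-D3(BJ)/def2-SVP with the class's median added, as in eight of ten or more of these steps.

For this step too the sum came within the allowance: 15.0 kcal/mol, 1.2 kcal/mol from its barrier at ωB97M-V/def2-TZVP; without the median added the miss is 0.4 kcal/mol; this step is itself among the 117 steps counted.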